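A sceptic starts with the frontier orbitals of the two molecules in `O=[C:1]=[C:7](F)F.FC(F)(F)C[C:8]#[CH:9]>>O=[C:1]1[C:7](F)(F)[CH:9]=[C:8]1CC(F)(F)F`. Partner A is `O=[C:1]=[C:7](F)F`, which bears C1 and C7, and partner B is `[CH:9]#[C:8]CC(F)(F)F`, which bears C8 and C9. The calculation places the HOMO of partner A at -6.6 eV at B3LYP-D3(BJ)/def2-SVP and the LUMO of partner A at -2.8 eV at B3LYP-D3(BJ)/def2-SVP. Across from these stand the HOMO of partner B at -7.9 eV at B3LYP-D3(BJ)/def2-SVP and the LUMO of partner B at 0.5 eV at B3LYP-D3(BJ)/def2-SVP. Which pairing of occupied and empty orbital lies closer? The gap from the HOMO of partner A to the LUMO of partner B at B3LYP-D3(BJ)/def2-SVP, 7.1 eV, is larger than the gap from the HOMO of partner B to the LUMO of partner A at B3LYP-D3(BJ)/def2-SVP, 5.2 eV. That pairing names a direction of electron flow, and a direction has to be checked at the saddle point.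

The step drawn here, read from left to right, is a [2+2] cycloaddition of a ketene with an alkyne to a cyclobutenone.

Now the drawing. C1 carries the oxygen and is doubly bonded to C7, and C7 bears two fluorines. C8 is the inner alkyne carbon and bears a methylene group, which carries the trifluoromethyl group. C9 is the terminal alkyne carbon and bears one hydrogen. The new bonds are C7-C9 and C1-C8, and the drawn product holds a four-membered ring. C7-C1 drops to a single bond, while the triple bond C8-C9 ends as a double bond.

Bond orders will be needed as well as distances, and the charges are IAO charges and the bond orders are of Wiberg's kind, in the IAO basis, at B3LYP-D3(BJ)/def2-SVP. What has to be known? Do the two new bonds close at one stroke, or does one wait for the other? Is there an intermediate between the ends?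

Geometry comes next. The optimised saddle point has a single imaginary frequency of 315i cm-1, and it shows C7-C9 at 2.74 Å and C1-C8 at 1.94 Å at the transition state. A distance alone leaves open how much bonding exists, so what are the bond orders? The calculation assigns a bond order of 0.11 for C7-C9 and a bond order of 0.36 for C1-C8. C7-C9 stands at 11% of its change in bond order, and C1-C8 stands at 35% of its change in bond order. What does the motion across the saddle point involve? C1-C8 makes up 96% of the stretching of the two forming bonds in the imaginary mode. And the two bonds that give up order? They stand at a bond order of 1.46 for C7-C1 at the transition state and a bond order of 2.46 for C8-C9.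

Does an intermediate interrupt the path? The path has a single stage, and along the path C7-C9 lags behind C1-C8. Where between the two ends does this structure lie? The saddle point is early, and on average the two forming bonds stand at 23% of their change in bond order at the transition state. Which way has charge actually moved by then? Partner B has given up 0.19 e of charge at the transition state, and partner A has taken up 0.19 e of charge at the transition state.

The energy is what remains to be asked about. The setting, unless another is named: electronic energy, ωB97M-V/def2-TZVP//B3LYP-D3(BJ)/def2-SVP, the gas phase, with a barrier measured from the complex of the two partners. How high is the climb? The calculation gives a 12.7 kcal/mol barrier at ωB97M-V/def2-TZVP//B3LYP-D3(BJ)/def2-SVP in the gas phase, in electronic energy, above the complex of the two partners. And where does the step end? Its last figure is a -70.3 kcal/mol reaction energy at ωB97M-V/def2-TZVP//B3LYP-D3(BJ)/def2-SVP in the gas phase, in electronic energy, between the minima at the two ends of the path.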